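`C[C:7](C)=[C:8]=O.Fc1cc(F)cc([CH:1]=[O:5])c1`

Which bonds have to be made and which broken among C7, C8, C1 and O5? Read them off the drawing with me: `C[C:7](C)=[C:8]=O.Fc1cc(F)cc([CH:1]=[O:5])c1>>C[C:7]1(C)[C:8](=O)[O:5][C@H:1]1c1cc(F)cc(F)c1`. The step drawn here, read from left to right, is a [2+2] cycloaddition of a ketene with a carbonyl compound to a beta-lactone.

What do you have on the left? One partner is the ketene `C[C:7](C)=[C:8]=O`, in which two double bonds run along a chain of three atoms: C7, C8 and an unlabelled oxygen. C7 carries two methyl groups and no hydrogen, and C8 carries no hydrogen either. The other partner is `[O:5]=[CH:1]c1cc(F)cc(F)c1`, an aldehyde. Its C1 holds one hydrogen, a double bond to O5 and a phenyl ring with a fluorine on each of the two meta positions.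

Now look to the right. How many molecules do you find there? Just one, `C[C:7]1(C)[C:8](=O)[O:5][C@H:1]1c1cc(F)cc(F)c1`, and it contains a four-membered ring of three carbons and one oxygen. Which new bonds make that ring? C7-C1 forms, and C8-O5 forms, so the ring closes. You have two bonds to make, then, and what about the ones to break? As drawn, no pair of atoms comes apart. C7-C8 drops to a single bond, and C1-O5 drops to a single bond.

What do you see at each ring atom on the product side? C7 has four carbon neighbours, counting its two ring partners. C8 is bonded to O5 inside the ring and to a doubly bonded oxygen outside it. C1 bears four different groups, and the drawing gives it one defined configuration.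

Electronic energies in the gas phase are used throughout; both levels are run on one set of geometries, from B3LYP-D3(BJ)/def2-SVP; a reaction energy is the difference between the separate, relaxed molecules of the two sides. For this step the calculation gives a reaction energy of -32.5 kcal/mol at B3LYP-D3(BJ)/def2-SVP and of -26.7 kcal/mol at B3LYP-D3(BJ)/def2-TZVP: the reaction energy shifts by +5.8 kcal/mol. In this class, with 383 steps counted, the shift has a median of +6.3 kcal/mol, eight of ten from +5.4 kcal/mol to +7.4 kcal/mol; this step, one of those counted, lies inside that span. As to a further step of the class, add 6.3 kcal/mol to its reaction energy at B3LYP-D3(BJ)/def2-SVP to estimate the one at B3LYP-D3(BJ)/def2-TZVP, with a margin of 1.1 kcal/mol (how far the span above reaches from its median); the margin tells how well the one level can stand in for the other in this class, not how accurate either is. For this step the rule yields -32.5 kcal/mol plus 6.3 kcal/mol, that is -26.2 kcal/mol; the calculation at B3LYP-D3(BJ)/def2-TZVP has -26.7 kcal/mol; the difference, 0.5 kcal/mol, is inside the margin. This step's reaction energy is better taken from ωB97M-V/def2-TZVP, which on the same geometries gives -35.1 kcal/mol.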